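`[CH2:8]=[S+:1][O-:5].C[C:3](C)=[CH:6]C(F)(F)F`

The two new bonds we have to form are C8-C6 and O5-C3, and the reaction on the board is `[CH2:8]=[S+:1][O-:5].C[C:3](C)=[CH:6]C(F)(F)F>>C[C:3]1(C)[O:5][S:1][CH2:8][C@@H:6]1C(F)(F)F`. On the other side of the ledger, C8-S1 drops to a single bond, and C6-C3 drops to a single bond as well.

Let us read the partners slowly. In `[CH2:8]=[S+:1][O-:5]` we have a methylene end, C8, double bonded to S1, and S1 also carries O5, with the formal positive charge on S1 and the formal negative charge on O5. In `C[C:3](C)=[CH:6]C(F)(F)F` the double bond joins C3, which holds two methyl groups, to C6, which holds one hydrogen and the trifluoromethyl group. Now we look across the arrow. C8 is joined to C6 and O5 is joined to C3, so a ring closes, and we can walk around it: C3, O5, S1, C8, C6, five atoms in all. S1 keeps both of its neighbours, C8 and O5, and the formal charges are gone in the drawing on the right.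

The step drawn here, read from left to right, is a 1,3-dipolar cycloaddition of a sulfine (a thiocarbonyl oxide) to an alkene.

The path we follow passes through the endo transition state, with the trifluoromethyl group as the reference group. We want a common footing for the numbers, so let us fix it here: unless something else is named, an energy here is an electronic energy at B3LYP-D3(BJ)/def2-SVP in the gas phase, and a barrier is counted from the complex of the two partners. One word on how we gauge the bonds: by bond order is meant the Wiberg bond order in the IAO basis.

The atoms to keep our eyes on are C8 and C6 on one side of the ring, O5 and C3 on the other. Where does the transition state lie? The transition state comes at 40% of the stretch of the path in which the bonds change. At that place we read off C8-C6 and O5-C3. In the calculation, at 40% of the stretch of the path in which the bonds change the electronic energy at B3LYP-D3(BJ)/def2-SVP in the gas phase is 14.4 kcal/mol above the complex of the two partners, with C8-C6 at 2.23 Å (bond order 0.37), O5-C3 at 2.27 Å (0.26).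

How high is the climb to that saddle point? The calculation gives a 14.4 kcal/mol barrier in electronic energy above the complex of the two partners at B3LYP-D3(BJ)/def2-SVP in the gas phase. Beside it stands a 22.6 kcal/mol barrier in electronic energy above the complex of the two partners at ωB97M-V/def2-TZVP//B3LYP-D3(BJ)/def2-SVP in the gas phase.

And how far have the bond changes come at the top? Judged by how far the bond changes have come, the transition state is early. Along the path the bonds change in one stage.

Next we go past the saddle point and look at the same four atoms, C8, C6, O5 and C3. On the computed path, at 96% of the stretch of the path in which the bonds change the electronic energy at B3LYP-D3(BJ)/def2-SVP in the gas phase is 27.2 kcal/mol below the complex of the two partners, with C8-C6 at 1.59 Å (bond order 0.97), O5-C3 at 1.64 Å (0.83).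

At 96% of that stretch the path is not yet at its end: the energy there lies 12.3 kcal/mol above the minimum at the product end of the path. For the step as a whole we have a reaction energy in electronic energy between the minima at the two ends of the path at B3LYP-D3(BJ)/def2-SVP in the gas phase that comes to -39.5 kcal/mol. Oxidised sulfur needs a larger basis than def2-SVP. On the same geometries the more reliable ωB97M-V/def2-TZVP gives this step a reaction energy of -33.0 kcal/mol.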